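Which bonds have to be made and broken in `C[C:9](C)([N:7]=[CH2:2])[CH2:3]O>>C[C:9](C)=[N+:7]=[CH-:2].O[CH3:3]`, and what does the barrier of this step come to?

C3-H2 has to be made, while C2-H2 and C9-C3 have to be broken, and C9-N7 rises to a double bond. By its class are meant the steps of two public data sets, computed anew, that share its pattern of bonds formed, broken and changed in order between the same elements.

Start with the reactant, the imine `[CH2:2]=[N:7][C:9](C)(C)[CH2:3]O`. Its nitrogen, N7, carries a double bond to the methylene end C2 and a single bond to C9. C2 bears two hydrogens, and one of them is H2, the atom that changes partner. C9 bears no hydrogen: its four neighbours are two methyl groups, N7 and C3. C3 is the carbon of a hydroxymethyl group, with a hydroxyl group and two hydrogens of its own. Read along the molecule, the four heavy atoms C2, N7, C9 and C3 stand in a row, and H2 starts on one end of that row and ends on the other. The two methyl groups stay on C9 and the hydroxyl group stays on C3, as drawn.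

The new bond C3-H2 leaves C3 with three hydrogens and its hydroxyl group, and that carbon departs as methanol, `CO`. The other product is `[CH-:2]=[N+:7]=[C:9](C)C`, a neutral molecule with two formal charges on neighbouring atoms. N7 now has double bonds to both C9 and C2 and carries the formal positive charge, and C2 has one hydrogen and carries the formal negative charge.

Geometries from B3LYP-D3(BJ)/def2-SVP; on them electronic energies in the gas phase, barriers from the minimum at the reactant end of the path. This step's barrier reads 86.7 kcal/mol at M06-2X/def2-TZVP and 86.6 kcal/mol at ωB97M-V/def2-TZVP, a move by -0.1 kcal/mol. For that change the class's median is +0.3 kcal/mol over 48 steps computed alike; eight of ten lie between -0.4 kcal/mol and +1.1 kcal/mol; this step lies inside that span. A small median move, +0.3 kcal/mol: what counts on a next step of this class computed alike is the allowance, 0.8 kcal/mol around the barrier at M06-2X/def2-TZVP with the median added: it held in eight of ten or more of these steps. For this step the sum is 87.0 kcal/mol and the barrier at ωB97M-V/def2-TZVP 86.6 kcal/mol: 0.4 kcal/mol apart, within the allowance; without the median added the miss is 0.1 kcal/mol; this step is one of the 48 steps counted.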